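The forecaster thought of an activated carbon the moment the structures appeared. I write the step down and read it before anything else: `CC(C)(c1ccccc1Cl)[CH:3]=[O+:6][BH3-:8]>>CC(C)(c1ccccc1Cl)[CH2:3][O:6][BH2:8]`.

I begin on the left. O6 is bonded to C3 by a double bond and to B8 by a single bond. O6 bears a formal plus charge and B8 a formal minus charge. B8 holds three hydrogens, and one of them is H8. C3 holds one hydrogen and a quaternary carbon. That quaternary carbon bears two methyl groups and a phenyl ring with chlorine in the ortho position.

Now the right side. C3 holds the former H8. O6 is joined by single bonds to C3 and to B8. The formal charges are gone. I commit to the bookkeeping as drawn: one bond forms and one breaks. H8-C3 forms. B8-H8 breaks. C3-O6 drops to a single bond.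

As drawn, from left to right, this step is a hydride shift from boron to carbon in the Lewis adduct of a borane and a carbonyl compound.

Before I open the calculation, I follow the forecaster's reasoning through. The forecaster reasoned that oxygen bound to boron should leave C3 strongly positive. It reasoned that the hydrogen on boron would be hydridic and would sit close to that carbon. The forecaster judged that C3 would be a highly activated electrophile. It assumed that the ring through B8, O6, C3 and H8 would hold the hydride in place. The forecaster concluded that these two features should ease the climb from the adduct minimum. The energy cost should lie in that ring and in bending B8-H8 toward C3. The forecaster guessed a single value for the barrier on this reasoning.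

Then came the shape of the saddle point. The forecaster reasoned that a charge-separated adduct going to a neutral alkoxyborane should be strongly exothermic. It expected an early transition state from this. B8-H8 should be stretched only moderately. H8-C3 should still be long. The forecaster pictured H8 closer to boron than to carbon. It guessed a value for each of these two lengths.

That is the whole forecast. I turn to the calculation now and take one question at a time.

What kind of point am I looking at? The saddle point has a single imaginary frequency of 372i cm-1.

How high is the climb? I need the convention for that: the level is ωB97M-V/def2-TZVP//B3LYP-D3(BJ)/def2-SVP in the gas phase, the energies are given in electronic energy with zero-point energy and a barrier is counted from the minimum at the reactant end of the path, unless something else is named. The calculation arrives at a 14.4 kcal/mol barrier at ωB97M-V/def2-TZVP//B3LYP-D3(BJ)/def2-SVP in the gas phase, in electronic energy with zero-point energy, above the minimum at the reactant end of the path. The blind forecast of 9.0 kcal/mol for the barrier in electronic energy with zero-point energy above the minimum at the reactant end of the path at ωB97M-V/def2-TZVP//B3LYP-D3(BJ)/def2-SVP in the gas phase lies 5.4 kcal/mol under the calculated value.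

And the overall energy of the step? Here the answer is a -32.7 kcal/mol reaction energy at ωB97M-V/def2-TZVP//B3LYP-D3(BJ)/def2-SVP in the gas phase, in electronic energy with zero-point energy, between the minima at the two ends of the path.

Now the geometry. I go to the carbon side of the moving hydrogen. There the optimised structure has an H8-C3 distance of 1.97 Å at the transition state. The forecast of 1.50 Å for H8-C3 is 0.47 Å shorter than the calculated value. The same bond closes with an H8-C3 distance of 1.10 Å at the product end of the path.

I go to the boron side next. B8-H8 opens with a B8-H8 distance of 1.23 Å at the reactant end of the path. On the saddle point it stands at a B8-H8 distance of 1.26 Å at the transition state. The forecast of 1.32 Å for B8-H8 is 0.06 Å longer than the calculated value and counts as a hit.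

Distances alone leave me short of the electrons, so I take bond orders. Bond orders are Wiberg bond orders in the IAO basis and charges are IAO charges, at B3LYP-D3(BJ)/def2-SVP. For the moving hydrogen I read an H8-C3 bond order of 0.11 at the transition state and a B8-H8 bond order of 0.81. Around the oxygen I read a C3-O6 bond order of 1.44 and a B8-O6 bond order of 0.61.

Where do the charges stand? I compare each atom at both points. B8 goes from -0.26 e on B8 at the reactant end of the path to -0.18 e on B8 at the transition state. H8 goes from -0.06 e on H8 at the reactant end of the path to -0.02 e on H8 at the transition state. C3 goes from 0.28 e on C3 at the reactant end of the path to 0.31 e on C3 at the transition state.

What moves in the mode that crosses the saddle? Of the stretching of the two forming and breaking bonds in the imaginary mode, H8-C3 makes up 98%. The partner figure completes it: of the stretching of the two forming and breaking bonds in the imaginary mode, B8-H8 makes up 2%.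

How does the path run as a whole? Along the path the bonds change in one stage. The two bonds at the saddle point come with a synchronicity of 0.79 at the transition state.

One question remains: how far along is the saddle point? H8-C3 has made 11% of its change in bond order at the transition state. B8-H8 has made 17% of its change in bond order. On average the two forming and breaking bonds stand at 14% of their change in bond order. The blind forecast that the transition state would be early holds: the saddle point is early.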